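In `C[B:1](C)[Cl:2]` boron B1 carries two methyl groups and the chlorine Cl2. In `c1csc([C:9]#[CH:3])c1` the triple bond C9-C3 has a thiophene ring on C9 and a hydrogen on C3. The step as drawn is `c1csc([C:9]#[CH:3])c1.C[B:1](C)[Cl:2]>>C[B:1](C)/[C:9](c1cccs1)=[CH:3]\[Cl:2]`. As drawn, from left to right, this step is a haloboration of an alkyne, boron and the halogen adding to one side over four centres. The drawing has C9-B1 and C3-Cl2 as new bonds, while B1-Cl2 breaks, and C9-C3 is drawn triple on one side and double on the other.

The forecaster reasoned that the two methyl groups made this borane a weak Lewis acid with a feeble first complex. A feeble complex would leave the work to the four-centre transition state, and that should raise the barrier. Positive charge would gather on C3, where the ring could give it no help. The forecaster argued that a carbon-boron and a carbon-chlorine bond would repay the boron-chlorine bond and one pi component of the triple bond. Passage from alkyne to alkene should be favourable in itself, and conjugation of the product with the ring should add to that. A clearly exothermic step was expected.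

For the energies that follow, energies are given in electronic energy at ωB97M-V/def2-TZVP//B3LYP-D3(BJ)/def2-SVP in the gas phase, unless something else is named, and a barrier is counted from the separated molecules. The calculation finds a barrier in electronic energy above the separated molecules at ωB97M-V/def2-TZVP//B3LYP-D3(BJ)/def2-SVP in the gas phase that comes to 20.6 kcal/mol. On the height of this climb, the blind forecast of 28.0 kcal/mol for the barrier in electronic energy above the separated molecules at ωB97M-V/def2-TZVP//B3LYP-D3(BJ)/def2-SVP in the gas phase came out 7.4 kcal/mol too high.

Other kinds of energy attach other numbers to the same saddle point. Zero-point energy is the energy of vibration that a molecule retains in its lowest vibrational state. With that term included, the saddle point has a barrier in electronic energy with zero-point energy above the separated molecules at ωB97M-V/def2-TZVP//B3LYP-D3(BJ)/def2-SVP in the gas phase that comes to 21.7 kcal/mol. Enthalpy brings a barrier in enthalpy above the separated molecules at ωB97M-V/def2-TZVP//B3LYP-D3(BJ)/def2-SVP in the gas phase that comes to 21.1 kcal/mol. Free energy is the next kind, with a barrier in free energy (harmonic, 1 atm) above the separated molecules at ωB97M-V/def2-TZVP//B3LYP-D3(BJ)/def2-SVP in the gas phase that comes to 34.9 kcal/mol. Low modes treated after Grimme give a barrier in free energy (low modes after Grimme, 1 atm) above the separated molecules at ωB97M-V/def2-TZVP//B3LYP-D3(BJ)/def2-SVP in the gas phase that comes to 35.3 kcal/mol. The standard state comes last: the harmonic treatment has a barrier in free energy (harmonic, 1 M) above the separated molecules at ωB97M-V/def2-TZVP//B3LYP-D3(BJ)/def2-SVP in the gas phase that comes to 33.0 kcal/mol, and the treatment of low modes has a barrier in free energy (low modes after Grimme, 1 M) above the separated molecules at ωB97M-V/def2-TZVP//B3LYP-D3(BJ)/def2-SVP in the gas phase that comes to 33.4 kcal/mol.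

The count can also start from the complex that the two partners form. That count opens with a barrier in electronic energy above the complex of the two partners at ωB97M-V/def2-TZVP//B3LYP-D3(BJ)/def2-SVP in the gas phase that comes to 25.2 kcal/mol. It continues with a barrier in free energy (low modes after Grimme, 1 atm) above the complex of the two partners at ωB97M-V/def2-TZVP//B3LYP-D3(BJ)/def2-SVP in the gas phase that comes to 27.9 kcal/mol. Counted from the complex of the two partners the barrier in electronic energy at B3LYP-D3(BJ)/def2-SVP in the gas phase is 6.2 kcal/mol higher than counted from the separated molecules. The depth of the complex is no sharp number here: in a double-zeta basis close partners borrow each other's basis functions, and that lowers both the complex and the transition state by a few kcal/mol against the separated molecules.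

What remains is where the step leads. The step has a reaction energy in electronic energy between the minima at the two ends of the path at ωB97M-V/def2-TZVP//B3LYP-D3(BJ)/def2-SVP in the gas phase that comes to -5.4 kcal/mol. The same path has a reaction energy in electronic energy between the minima at the two ends of the path at B3LYP-D3(BJ)/def2-SVP in the gas phase that comes to -6.8 kcal/mol. The two sides have a reaction energy in electronic energy between the separate, relaxed molecules of the two sides at ωB97M-V/def2-TZVP//B3LYP-D3(BJ)/def2-SVP in the gas phase that comes to -10.6 kcal/mol. The blind forecast of -22.0 kcal/mol for the reaction energy in electronic energy between the separate, relaxed molecules of the two sides at ωB97M-V/def2-TZVP//B3LYP-D3(BJ)/def2-SVP in the gas phase came out 11.4 kcal/mol too low.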